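How high is the barrier when this ring leaves its starting shape? The answer begins with the drawing: `CS(=O)(=O)[NH:7][C@H:1]1[CH2:3][CH2:4][C@H:5]([NH:6]c2nccc(-n3nnc4ccccc43)n2)[CH2:2][CH2:8]1`. The moving part is the ring C1-C3-C4-C5-C2-C8, and every other atom simply travels with it. N7 on C1 carries a methylsulfonyl group, while N6 on C5 links the ring to a pyrimidine, which in turn bears a benzotriazole attached through one of its nitrogens. What happens here is a cyclohexane ring moving out of its chair. C1 and C5 stand opposite each other across the ring. The chair is the one in which N7 on C1 is equatorial and N6 on C5 is equatorial. A chair stands at the start and a twist-boat at the end. Every bond stays in place along the way, and start and end share one drawing. The neural network potential OrbMol v2 produced the structures and energies.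

Before any energy was computed, the forecaster read the ring as a carbon frame with two nitrogen groups on opposite carbons, starting in the most comfortable arrangement with no axial crowding. Leaving the chair, the forecaster reasoned, meant passing a half-chair-like region where several ring torsions were forced toward eclipsing, and that torsional cost was taken to dominate, with bare cyclohexane as the anchor. The substituents were judged to change this only slightly, as both were attached through nitrogen, lay far apart and could swing outward as the ring distorted. A little extra cost in the transition region was allowed for, partly offset by relaxation of the flexible nitrogen links. In the twist-boat, the forecaster argued, a trans pair on opposite carbons could take roughly pseudo-equatorial positions without a severe flagpole clash, which placed the end near the parent gap, but this mistook the positions: such a pair has either both groups isoclinal or one of them pseudo-axial. The two large groups seemed too far apart for a useful internal hydrogen bond, and the aromatic unit was treated as a spectator that stayed conjugated with N6.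

The scale is gas-phase electronic energy, from the starting minimum. The path out of the chair passes through a saddle point 11.4 kcal/mol above the start. The barrier comes from one initial conformer. For the barrier the forecast stood at 10.8 kcal/mol, 0.6 kcal/mol too low. Counted from the start, the final form is 9.0 kcal/mol higher. The twist-boat sits behind a return barrier of 2.4 kcal/mol. For the end minus the start the guess was 6.0 kcal/mol, 3.0 kcal/mol too low. The potential was fitted to ωB97M-V/def2-TZVPD. The total pucker of the ring is 0.56 Å in the chair, 0.62 Å at the top and 0.75 Å in the twist-boat. Other ways out of this chair, and the other chair, were not computed.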